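`O=[S:7]1(=O)[CH2:5][C:3](c2ccccc2)=[C:9](C(F)(F)F)[CH2:2]1`

Two groups sit on the ring double bond of this five-membered sulfone. C3 bears the phenyl group and C9 the trifluoromethyl group. C5 is the methylene carbon next to C3, C2 is the methylene carbon next to C9, and both are bonded to S7, which carries two oxygen atoms. The step as drawn is `O=[S:7]1(=O)[CH2:5][C:3](c2ccccc2)=[C:9](C(F)(F)F)[CH2:2]1>>O=[S:7]=O.FC(F)(F)[C:9]([C:3](c1ccccc1)=[CH2:5])=[CH2:2]`. As drawn, from left to right, this step is a cheletropic loss of sulfur dioxide from a 3-sulfolene to a diene.

Two bonds break, C5-S7 and C2-S7. C3-C9 drops to a single bond. C5-C3 rises to a double bond, and C9-C2 rises to a double bond.

The forecaster reasoned that sulfur dioxide would leave as a neutral molecule with no charge separation and no intermediate, so the path should run in one stage. As a carbon-sulfur bond stretched, its carbon should take on character delocalized over the adjacent double bond. The forecaster expected the phenyl group to spread that character further on the C5 side, which should lower the cost of stretching C5-S7, but this premise is mistaken: the phenyl group sits on C3, the middle carbon of the resulting allyl unit, where it cannot extend the delocalization. On that premise, the trifluoromethyl group on C9 should offer no comparable relief on the C2 side, so C2-S7 should lag and C5-S7 should break earlier. Conjugation with the phenyl group should stabilize the transition state, and the trifluoromethyl group should be roughly neutral, so the barrier should lie a little below that of the unsubstituted ring. With the loss of sulfur dioxide expected to cost some electronic energy, the transition state should be central.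

Now to the calculation. What follows is electronic energy at B3LYP-D3(BJ)/def2-SVP in the gas phase wherever nothing else is named, with each barrier counted from the minimum at the reactant end of the path. Bond orders are Wiberg bond orders in the IAO basis. The bonds to watch are C5-S7 and C2-S7. At 2% of the stretch of the path in which the bonds change the electronic energy at B3LYP-D3(BJ)/def2-SVP in the gas phase is 6.2 kcal/mol above the minimum at the reactant end of the path, with C5-S7 at 1.85 Å (bond order 0.72), C2-S7 at 1.89 Å (0.70).

Where does the transition state lie? The transition state comes at 52% of the stretch of the path in which the bonds change. Turning to S7 and its two carbons, at 52% of the stretch of the path in which the bonds change the electronic energy at B3LYP-D3(BJ)/def2-SVP in the gas phase is 20.3 kcal/mol above the minimum at the reactant end of the path, with C5-S7 at 2.18 Å (bond order 0.42), C2-S7 at 2.45 Å (0.28). At 52% of that stretch the path is not yet at its end: the energy there lies 19.4 kcal/mol above the minimum at the product end of the path. The calculation gives a reaction energy of 0.9 kcal/mol in electronic energy between the minima at the two ends of the path at B3LYP-D3(BJ)/def2-SVP in the gas phase.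

How high is the barrier? The saddle point carries a barrier in electronic energy above the minimum at the reactant end of the path at B3LYP-D3(BJ)/def2-SVP in the gas phase that comes to 20.3 kcal/mol. Beside it stands a barrier in electronic energy above the minimum at the reactant end of the path at ωB97M-V/def2-TZVP//B3LYP-D3(BJ)/def2-SVP in the gas phase that comes to 34.6 kcal/mol. For the height, the blind forecast of 31.0 kcal/mol for the barrier in electronic energy above the minimum at the reactant end of the path at B3LYP-D3(BJ)/def2-SVP in the gas phase lies 10.7 kcal/mol over the calculated value. The blind forecast that the transition state would be central holds: judged by how far the bond changes have come, the transition state is central.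

Do C5-S7 and C2-S7 change together or one after the other? C5-S7 reaches half of its change at 54% of the stretch of the path in which the bonds change, and C2-S7 reaches half of its change at 43% of that stretch. As to the sequence, the blind forecast that C5-S7 would change before C2-S7 along the path has the numbers leaning against it: they put C2-S7 ahead, though not by enough on every measure for a firm call. The forecast that the path would run in one stage holds: along the path the bonds change in one stage. A basis as small as def2-SVP describes oxidised sulfur poorly. With the geometries unchanged, a better level, ωB97M-V/def2-TZVP, gives this step a reaction energy of +12.8 kcal/mol.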